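`[H]/N=C\[N+:6]([C:4](=[CH2:9])[CH2-:3])=[CH2:1]`

Question: what happens to the bonds of this molecule as it splits in two, how high is its barrier, and what is to be allowed for on a next step of its class? Read off the drawing, N6 carries a methylene end, an imine carbon and C4 of a three-carbon unit: `[H]/N=C\[N+:6]([C:4](=[CH2:9])[CH2-:3])=[CH2:1]>>[CH2:9]=[C:4]=[CH2:3].[H]/N=C\[N:6]=[CH2:1]`. A class here gathers steps in which the same bonds change; in this step a carbon-nitrogen bond breaks and a carbon-carbon single bond becomes a double bond; its fellow members are steps that start from one molecule, from a public data set, recomputed here. Membership goes by the changing bonds and by which of them share an atom, not by what else the molecule bears; the largest member has 10 non-hydrogen atoms.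

The reactant is one uncharged molecule that bears two formal charges. N6 holds the positive charge and has three neighbours: C1, joined to it by a double bond; the imine carbon, joined by a single bond, whose own nitrogen bears a hydrogen; and C4, also joined by a single bond. C4 bears no hydrogen. Besides N6, its neighbours are C9, a methylene end held by a double bond, and C3, a methylene carbon held by a single bond and holding the negative charge. C4 stands between the two charged atoms. The C4-N6 bond breaks, and C3-C4 rises to a double bond. The three-carbon product is allene, `[CH2:9]=[C:4]=[CH2:3]`: C4 now bears two double bonds and C3 bears no charge. The other product, `[H]/N=C\[N:6]=[CH2:1]`, has an uncharged N6 with two neighbours.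

On geometries from B3LYP-D3(BJ)/def2-SVP throughout: electronic energies in the gas phase, with barriers from the minimum at the reactant end of the path. Between B3LYP/def2-SVP and B3LYP-D3(BJ)/def2-SVP this step's barrier moves by +0.5 kcal/mol: from 12.0 kcal/mol to 12.5 kcal/mol. The 87 steps of its class computed alike show +0.2 kcal/mol in the median for that change, eight of ten between -0.1 kcal/mol and +0.5 kcal/mol: this step lies at the upper edge of that span. In the median the class hardly moves, by +0.2 kcal/mol: what matters is the allowance; for a next step of this class computed alike, add the class's median to its barrier at B3LYP/def2-SVP and allow 0.3 kcal/mol either way for the barrier at B3LYP-D3(BJ)/def2-SVP: it held in eight of ten or more of these steps. This step's own barriers, 12.0 kcal/mol at B3LYP/def2-SVP and 12.5 kcal/mol at B3LYP-D3(BJ)/def2-SVP, differ by 0.5 kcal/mol; adding the median gives 12.2 kcal/mol and leaves 0.3 kcal/mol: within the allowance. This step belongs to the 87 steps counted.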